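The forecaster reasoned from the two carbon ends of the ylide, one a free methylene and one bearing an acetyl group. The reaction under discussion is `C/[N+:4]([CH2-:3])=[CH:8]\[C:5](C)=O.c1cc(C[C:1]#[CH:7])co1>>C[N:4]1[CH2:3][CH:7]=[C:1](Cc2ccoc2)[C@@H:8]1[C:5](C)=O`. As drawn, from left to right, this step is a 1,3-dipolar cycloaddition of an azomethine ylide to an alkyne. Partner A is `[CH2-:3]/[N+:4](C)=[CH:8]/[C:5](C)=O`, which bears C3, N4, C5 and C8, and partner B is `[CH:7]#[C:1]Cc1ccoc1`, which bears C1 and C7. In partner A, C3 is the methylene end on N4, while C8 carries the acetyl group through C5. In partner B, C1 carries the furylmethyl group and C7 is the terminal alkyne carbon. Two bonds form, C8-C1 and C3-C7. The product contains a five-membered ring with one nitrogen atom.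

The forecaster assumed that C3 would be the most electron-rich site of the ylide and that C7 would be its target. It expected both new bonds to form in one kinetic step. The forecaster judged that the acetyl group would delocalize negative charge and make C8 the less nucleophilic end. It expected C8-C1 to trail for that reason and for the substituent on C1. The forecaster concluded that C3-C7 should be considerably shorter than C8-C1 at the transition state.

The forecaster argued that partner B would be a poor reactant for want of an activating group. It expected the acetyl group to damp the reactivity of partner A by stabilizing its ground state. The forecaster concluded that both effects should show in the barrier. On the position of the transition state, the forecaster reasoned that a strongly exothermic closure should pull it toward the reactants, but it judged that the asynchronicity would keep the shorter bond fairly advanced. The forecaster concluded that the transition state would be central.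

The calculation locates a saddle point with a single imaginary frequency of 363i cm-1, and the path has a single stage. At the saddle point, the acetyl carbonyl group is s-cis to the reacting N4-C8 double bond. The distances between the reacting ends are the natural place to begin. The optimised structure has C8-C1 measuring 2.59 Å at the transition state. The forecast of 2.60 Å for C8-C1 was 0.01 Å too long, which counts as a hit. Next comes the bond at the methylene end, with C3-C7 measuring 2.24 Å. The forecast of 2.25 Å for C3-C7 was 0.01 Å too long, which counts as a hit. The finished ring has C8-C1 measuring 1.52 Å at the product end of the path and C3-C7 measuring 1.50 Å.

The frontier orbitals of the two separate partners belong to the same account. Partner A has the HOMO of partner A at -5.2 eV at B3LYP-D3(BJ)/def2-SVP and the LUMO of partner A at -1.5 eV at B3LYP-D3(BJ)/def2-SVP. Partner B has the HOMO of partner B at -6.4 eV at B3LYP-D3(BJ)/def2-SVP and the LUMO of partner B at 0.1 eV at B3LYP-D3(BJ)/def2-SVP. The gap from the HOMO of partner B to the LUMO of partner A at B3LYP-D3(BJ)/def2-SVP, 4.9 eV, is smaller than the gap from the HOMO of partner A to the LUMO of partner B at B3LYP-D3(BJ)/def2-SVP, 5.4 eV.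

Energies are the next matter. For these, unless something else is named, an energy here is an electronic energy at ωB97M-V/def2-TZVP on geometries from B3LYP-D3(BJ)/def2-SVP in the gas phase and a barrier is counted from the complex of the two partners. Across the whole step the calculation has a reaction energy of -69.2 kcal/mol at ωB97M-V/def2-TZVP//B3LYP-D3(BJ)/def2-SVP in the gas phase, in electronic energy, between the minima at the two ends of the path. For the climb to the saddle point it gives a 9.9 kcal/mol barrier at ωB97M-V/def2-TZVP//B3LYP-D3(BJ)/def2-SVP in the gas phase, in electronic energy, above the complex of the two partners. The blind forecast of 17.5 kcal/mol for the barrier in electronic energy above the complex of the two partners at ωB97M-V/def2-TZVP//B3LYP-D3(BJ)/def2-SVP in the gas phase was 7.6 kcal/mol too high.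

What remains is how far the bonds have come at the saddle point. Here the bond orders are of Wiberg's kind, in the IAO basis and the charges are IAO charges, at B3LYP-D3(BJ)/def2-SVP. Within the two partners the structure shows a C1-C7 bond order of 2.58 at the transition state, a C8-C5 bond order of 1.16 and a C3-N4 bond order of 1.38. Between the partners, partner A has given up 0.08 e of charge at the transition state, and partner B has taken up 0.08 e of charge at the transition state. The motion across the saddle point can be divided as well: C8-C1 makes up 29% of the stretching of the two forming bonds in the imaginary mode, and C3-C7 makes up 71% of the stretching of the two forming bonds in the imaginary mode. The new contacts carry a C8-C1 bond order of 0.19 at the transition state and a C3-C7 bond order of 0.30. Measured against the whole path, C8-C1 stands at 19% of its change in bond order, and C3-C7 stands at 28% of its change in bond order. The two forming bonds have made 24% of their change in bond order on average, with a synchronicity of 0.80 at the transition state. The blind forecast that the transition state would be central does not hold: the transition state is early.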